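Faced with `C[B:1](C)[C@H:8]1[CH:2]=[CH:6][CH:3]=[C:9]1c1c(F)c(F)c(F)c(F)c1F>>C[B:1](C)[C@@:9]1(c2c(F)c(F)c(F)c(F)c2F)[CH:8]=[CH:2][CH:6]=[CH:3]1`, the forecaster thought boron well suited to this walk around the ring. As drawn, from left to right, this step is a [1,5]-sigmatropic shift of a boryl group around a cyclopentadiene ring.

What does the drawing itself settle? The ring is five-membered. Going round it one meets C8, C2, C6, C3 and C9. In the reactant C8 carries a hydrogen and the boron atom B1 with its two methyl groups, while C9 carries the pentafluorophenyl group. C6-C2 and C9-C3 are drawn double. In the product boron and the aryl group share C9, now a quaternary ring carbon, and C8 keeps its hydrogen. B1-C9 forms and B1-C8 breaks. C8-C2 rises to a double bond, as does C3-C6. C9-C3 drops to a single bond, as does C6-C2.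

What should the saddle point look like? The forecaster pictured a three-center arrangement with B1 bridging C8 and C9. It reasoned that the empty p orbital of boron could interact with the diene while the migrating bond stretched. Both bonds would be partly formed there, and the ring carbons would be partly rehybridised.

Which end of the path should it resemble? The forecaster argued that the pentafluorophenyl group would lose its conjugation with the diene once C9 became quaternary. The step should therefore be endergonic, and the transition state should lie toward the product. The forecaster expected a late position along the path. B1-C8 should be the longer of the two bonds to boron at the saddle point, and B1-C9 should be slightly shorter.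

What should the climb cost? The forecaster reasoned that the electron-poor aryl group would make C9 a less favourable site for boron. That effect should raise the barrier somewhat above the value expected for the unsubstituted ring.

Where does boron stand at the saddle point? The bond that breaks starts as B1-C8 measuring 1.61 Å at the reactant end of the path and reaches B1-C8 measuring 1.86 Å at the transition state. The forecast of 2.02 Å for B1-C8 came out 0.16 Å too long. In the optimised structure the new bond reaches B1-C9 measuring 1.77 Å on the way to B1-C9 measuring 1.64 Å at the product end of the path. The blind forecast of 1.92 Å for B1-C9 at the transition state came out 0.15 Å too long, which counts as a hit. Set side by side, B1-C9 at the transition state, 1.77 Å, is shorter than B1-C8, 1.86 Å.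

How far have the bonds come there? For this question, the bond orders are of Wiberg's kind, in the IAO basis and the charges are IAO charges, at B3LYP-D3(BJ)/def2-SVP. Around boron the calculation has B1-C9 with a bond order of 0.56 at the transition state and B1-C8 with a bond order of 0.45. In the ring the same structure has C8-C2 with a bond order of 1.36 and C3-C6 with a bond order of 1.53. The other pair stands at C9-C3 with a bond order of 1.19 and C6-C2 with a bond order of 1.37. Counted against the two ends of the path, B1-C9 stands at 68% of its change in bond order, and B1-C8 stands at 58% of its change in bond order. The two forming and breaking bonds have made 63% of their change in bond order on average. The blind forecast that the transition state would be late holds: the saddle point is late.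

What do the atoms at the centre of the shift carry on the way? At boron the path runs from a charge of 0.35 e on B1 at the reactant end of the path to a charge of 0.29 e on B1 at the transition state. The carbon that boron leaves goes from a charge of -0.23 e on C8 at the reactant end of the path to a charge of -0.18 e on C8 at the transition state. The carbon that receives it goes from a charge of 0.00 e on C9 at the reactant end of the path to a charge of -0.07 e on C9 at the transition state.

That leaves the energy of the step. In what follows, energies are given in free energy (harmonic, 1 M) at ωB97M-V/def2-TZVP//B3LYP-D3(BJ)/def2-SVP in the gas phase, unless something else is named, and a barrier is counted from the minimum at the reactant end of the path. The balance of the shift is a reaction energy in free energy (harmonic, 1 M) between the minima at the two ends of the path at ωB97M-V/def2-TZVP//B3LYP-D3(BJ)/def2-SVP in the gas phase that comes to 5.3 kcal/mol. The climb to the saddle point comes out as a barrier of 8.1 kcal/mol in free energy (harmonic, 1 M) above the minimum at the reactant end of the path at ωB97M-V/def2-TZVP//B3LYP-D3(BJ)/def2-SVP in the gas phase. The blind forecast of 13.0 kcal/mol for the barrier in free energy (harmonic, 1 M) above the minimum at the reactant end of the path at ωB97M-V/def2-TZVP//B3LYP-D3(BJ)/def2-SVP in the gas phase came out 4.9 kcal/mol too high.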